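`FC(F)[C:3]#[N+:1][S-:8].C[C:9](C)=[CH:6]c1ncco1`

As drawn, C3 carries a difluoromethyl group and is triple-bonded to N1, and N1 carries S8 at the end of the chain, with a formal plus on N1 and a formal minus on S8. On the other partner, C9 carries two methyl groups and is double-bonded to C6, and C6 carries the oxazole ring and one hydrogen. Written out as a reaction, that is `FC(F)[C:3]#[N+:1][S-:8].C[C:9](C)=[CH:6]c1ncco1>>C[C:9]1(C)[C:3](C(F)F)=[N:1][S:8][C@@H:6]1c1ncco1`. As drawn, from left to right, this step is a 1,3-dipolar cycloaddition of a nitrile sulfide to an alkene. Two bonds form, C3-C9 and S8-C6. C9-C6 drops to a single bond, and C3-N1 is drawn as a double bond in the product. The product holds a five-membered ring.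

A blind forecaster reasoned that a nitrile sulfide was a high-energy dipole with little stabilization to lose. The forecaster expected the new sigma bonds and a stable carbon-nitrogen double bond to carry the reaction downhill. It reasoned that the sulfur-carbon bond would temper that release of energy. For the barrier, the forecaster argued that the difluoromethyl group would make C3 electrophilic. It reasoned that C9 would be electron-rich (probably a mistake, as the methyl groups and the oxazole ring should leave C9 the electron-poorer end of the alkene) and that the softer sulfur would go to C6. It expected this supposed electronic match to keep the barrier down. Loss of the alkene's conjugation with the oxazole ring should push the barrier back up.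

How high is the climb to the saddle point? Energies are given in electronic energy at ωB97M-V/def2-TZVP//B3LYP-D3(BJ)/def2-SVP in the gas phase, unless something else is named, and a barrier is counted from the separated molecules. The calculation gives an 8.9 kcal/mol barrier in electronic energy above the separated molecules at ωB97M-V/def2-TZVP//B3LYP-D3(BJ)/def2-SVP in the gas phase. The blind forecast of 13.0 kcal/mol for the barrier in electronic energy above the separated molecules at ωB97M-V/def2-TZVP//B3LYP-D3(BJ)/def2-SVP in the gas phase came out 4.1 kcal/mol too high.

That figure is bare electronic energy, and a chemist planning a reaction will want the other kinds beside it. Next on the ladder comes a 9.9 kcal/mol barrier in electronic energy with zero-point energy above the separated molecules at ωB97M-V/def2-TZVP//B3LYP-D3(BJ)/def2-SVP in the gas phase. Enthalpy brings a 9.4 kcal/mol barrier in enthalpy above the separated molecules at ωB97M-V/def2-TZVP//B3LYP-D3(BJ)/def2-SVP in the gas phase. The free energy stands at a 24.0 kcal/mol barrier in free energy (harmonic, 1 atm) above the separated molecules at ωB97M-V/def2-TZVP//B3LYP-D3(BJ)/def2-SVP in the gas phase.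

The treatment of low modes after Grimme gives each vibration an entropy between that of a harmonic oscillator and that of a free rotor, closer to the rotor the softer the vibration, while zero-point energy and enthalpy stay harmonic. Applied to this saddle point, it yields a 24.4 kcal/mol barrier in free energy (low modes after Grimme, 1 atm) above the separated molecules at ωB97M-V/def2-TZVP//B3LYP-D3(BJ)/def2-SVP in the gas phase. With the other standard state, the harmonic treatment stands at a 22.1 kcal/mol barrier in free energy (harmonic, 1 M) above the separated molecules at ωB97M-V/def2-TZVP//B3LYP-D3(BJ)/def2-SVP in the gas phase. The same standard state with the low-mode treatment yields a 22.5 kcal/mol barrier in free energy (low modes after Grimme, 1 M) above the separated molecules at ωB97M-V/def2-TZVP//B3LYP-D3(BJ)/def2-SVP in the gas phase.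

The same saddle point also carries a 14.5 kcal/mol barrier in electronic energy above the complex of the two partners at ωB97M-V/def2-TZVP//B3LYP-D3(BJ)/def2-SVP in the gas phase. Beside it stands a 13.8 kcal/mol barrier in enthalpy above the complex of the two partners at ωB97M-V/def2-TZVP//B3LYP-D3(BJ)/def2-SVP in the gas phase. The free energy comes out as an 18.3 kcal/mol barrier in free energy (harmonic, 1 atm) above the complex of the two partners at ωB97M-V/def2-TZVP//B3LYP-D3(BJ)/def2-SVP in the gas phase.

Now to where the step leads. The step gives a -56.3 kcal/mol reaction energy in electronic energy between the separate, relaxed molecules of the two sides at ωB97M-V/def2-TZVP//B3LYP-D3(BJ)/def2-SVP in the gas phase. The blind forecast of -47.0 kcal/mol for the reaction energy in electronic energy between the separate, relaxed molecules of the two sides at ωB97M-V/def2-TZVP//B3LYP-D3(BJ)/def2-SVP in the gas phase came out 9.3 kcal/mol too high. The path shows a -49.0 kcal/mol reaction energy in electronic energy between the minima at the two ends of the path at ωB97M-V/def2-TZVP//B3LYP-D3(BJ)/def2-SVP in the gas phase. Its ends give a -37.0 kcal/mol reaction energy in electronic energy between the minima at the two ends of the path at B3LYP-D3(BJ)/def2-SVP in the gas phase.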